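Let us put both rings on the board. The fluoro member is `O=[S:9]1(=O)[CH2:2][CH:7]=[CH:8][C@H:5]1F` and the 4-(trifluoromethyl)phenyl member is `O=[S:9]1(=O)[CH2:2][CH:7]=[CH:8][C@@H:5]1c1ccc(C(F)(F)F)cc1`. Each is a five-membered ring of S9, C2, C7, C8 and C5, with two oxygens on the sulfur, a methylene at C2 and a double bond from C7 to C8. The two rings differ at one place, C5: beside its hydrogen it carries a fluorine in one member and a 4-(trifluoromethyl)phenyl ring in the other. C5 is itself a reacting atom. C5-S9 is one of the two bonds that break, and the group sits directly on that carbon.

Let us write the step out. C2-S9 and C5-S9 break, and sulfur dioxide leaves the ring. C2-C7 rises to a double bond, C8-C5 rises to a double bond, and C7-C8 drops to a single bond. What stays behind is an open diene with the group at its end, `C=C/C=C\F` in one case and `C=C/C=C\c1ccc(C(F)(F)F)cc1` in the other.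

That leaves us with three questions. How high is the barrier in each member? What happens to C5-S9, the bond on the changed carbon, at the transition state? And what happens at the other end of the ring, at C2-S9?

For the energies, the level is ωB97M-V/def2-TZVP//B3LYP-D3(BJ)/def2-SVP in the gas phase and the energies are given in electronic energy, unless something else is named; a barrier is counted from the reactant at its lowest located minimum. Now the barriers. In the calculation, going from the fluoro member to the 4-(trifluoromethyl)phenyl member raises the barrier in electronic energy above the reactant at its lowest located minimum at ωB97M-V/def2-TZVP//B3LYP-D3(BJ)/def2-SVP in the gas phase by 2.8 kcal/mol, from 31.9 kcal/mol to 34.7 kcal/mol.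

We turn to each saddle point. For anything on how far a bond has come, bond orders are Wiberg bond orders in the IAO basis, at B3LYP-D3(BJ)/def2-SVP. We begin at the changed carbon, with C5-S9. How long is that bond at each saddle point? In the optimised structures, C5-S9 at the transition state of the fluoro member, 2.35 Å, is shorter than that bond at the transition state of the 4-(trifluoromethyl)phenyl member, 2.48 Å. And how far has it travelled in bond order? The share of its change in bond order that C5-S9 has made at the transition state of the 4-(trifluoromethyl)phenyl member, 63%, is larger than that at the transition state of the fluoro member, 54%.

We cross the sulfur to C2-S9. How do the two rings compare at this bond? The two members are about the same in the C2-S9 distance and the share of its change in bond order that C2-S9 has made, all at the transition state.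

Next we hold the two breaking bonds side by side inside each ring. C2-S9 at the transition state of the fluoro member, 2.22 Å, is shorter than C5-S9, 2.35 Å. C2-S9 at the transition state of the 4-(trifluoromethyl)phenyl member, 2.24 Å, is shorter than C5-S9, 2.48 Å.

Where along the path do the two saddle points sit? The transition state is central in both members.

Where does the step end? The reaction energy in electronic energy between the separate, relaxed molecules of the two sides at ωB97M-V/def2-TZVP//B3LYP-D3(BJ)/def2-SVP in the gas phase for the fluoro member, 10.8 kcal/mol, is lower than that for the 4-(trifluoromethyl)phenyl member, 15.6 kcal/mol.

The calculation also carries a second set of barriers: the barrier in electronic energy above the reactant at its lowest located minimum at B3LYP-D3(BJ)/def2-SVP in the gas phase for the fluoro member, 17.5 kcal/mol, is lower than that for the 4-(trifluoromethyl)phenyl member, 19.4 kcal/mol.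

Does the C5-S9 distance at the transition state go along with the barrier in this pair?

In this pair the lower barrier in electronic energy above the reactant at its lowest located minimum at ωB97M-V/def2-TZVP//B3LYP-D3(BJ)/def2-SVP in the gas phase goes with the shorter C5-S9 distance at the transition state.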